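The forecaster had the drawn structures, the list of bonds that change, the method and the medium to go on, and no number from the calculation. What anyone can read off the drawings is this: partner A is `[NH2:9][C-:6]=[N+:10]=[O:3]`, which bears O3, C6, H9, N9 and N10, and partner B is `C[CH:1]=[O:5]`, which bears C1 and O5. The whole step is `[NH2:9][C-:6]=[N+:10]=[O:3].C[CH:1]=[O:5]>>[H]/[N:9]=[C:6](\[N:10]=[O:3])[CH:1](C)[OH:5]`. The carbon C6 carries a formal negative charge and sits between the amino nitrogen N9 and the positively charged N10 of the nitrogen-oxygen end. The aldehyde carbon C1 carries a methyl group and the carbonyl oxygen O5. In the step C1-C6 forms, O5-H9 forms, and N9-H9 breaks. The product `[H]/N=C(\N=O)C(C)O` is drawn as an imine with an alcohol group next to it.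

The forecaster pictured the step as an attack of a carbon anion on a carbonyl group, coupled to a shift of H9 from nitrogen to oxygen through a small ring of atoms. It reasoned that such a small ring would force a bent hydrogen transfer, and that this should add to the cost. The forecaster thought the anionic carbon would be quite nucleophilic, since the neighbouring nitroso group should steady it only in part, but this premise is probably mistaken: partner A is a nitrile oxide, whose carbon is normally the electrophilic end. From that premise it reasoned that the addition of carbon to the aldehyde should cost next to nothing by itself, and that the oxygen would then turn basic enough to pull H9 off the nitrogen. The forecaster concluded that the top of the hill should lie at the hydrogen transfer, with H9 expected about midway between N9 and O5 and a shade closer to the nitrogen. Weighing the supposedly easy addition against the awkward hydrogen shift, one would expect a barrier of no great height. The transition state was expected to be central on the way from reactants to product.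

Now to the optimised saddle point, starting with the hydrogen. The five atoms C6, C1, O5, H9 and N9 make up the ring there. On the oxygen side the geometry has an O5-H9 distance of 1.46 Å at the transition state, to be set beside an O5-H9 distance of 0.97 Å at the product end of the path. The blind forecast of 1.32 Å for O5-H9 at the transition state came out 0.14 Å too short, which counts as a hit. On the nitrogen side the structure shows an N9-H9 distance of 1.13 Å, and the same bond starts from an N9-H9 distance of 1.03 Å at the reactant end of the path. For this length, the blind forecast of 1.22 Å for N9-H9 at the transition state came out 0.09 Å too long, which counts as a hit. The new carbon-carbon contact stands at a C1-C6 distance of 1.71 Å, on the way to a C1-C6 distance of 1.51 Å at the product end of the path.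

How far has each bond come in terms of bonding? A word on definitions: the charges are IAO charges and the bond orders are of Wiberg's kind, in the IAO basis, at B3LYP-D3(BJ)/def2-SVP. By that count C1-C6 has made 69% of its change in bond order at the transition state, while O5-H9 has made 25% of its change in bond order. For the bond that gives up the hydrogen, N9-H9 has made 25% of its change in bond order. Along the whole route along the path O5-H9 lags behind C1-C6, and along the path O5-H9 and N9-H9 change together. Averaged over the set, on average the three forming and breaking bonds stand at 40% of their change in bond order at the transition state. On where the saddle point lies, the blind forecast that the transition state would be central does not hold: the transition state is early.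

That leaves the energies, and their convention needs saying once: barriers are counted from the complex of the two partners; unless something else is named they are given in electronic energy, in the gas phase, at M06-2X/def2-TZVP//B3LYP-D3(BJ)/def2-SVP. From one end of the path to the other the calculation finds a -8.6 kcal/mol reaction energy in electronic energy between the minima at the two ends of the path at M06-2X/def2-TZVP//B3LYP-D3(BJ)/def2-SVP in the gas phase. The climb to the saddle point comes out as a 29.9 kcal/mol barrier in electronic energy above the complex of the two partners at M06-2X/def2-TZVP//B3LYP-D3(BJ)/def2-SVP in the gas phase. The blind forecast of 14.0 kcal/mol for the barrier in electronic energy above the complex of the two partners at M06-2X/def2-TZVP//B3LYP-D3(BJ)/def2-SVP in the gas phase came out 15.9 kcal/mol too low.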